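A: The forecaster could see the two structures and which bonds change, and it could see no number of the calculation. The drawing is `Cl[B:8](Cl)[CH2:7]/[CH:4]=[CH:5]/c1ccccn1>>Cl[B:8](Cl)[C@@H:5](c1ccccn1)[CH:4]=[CH2:7]`.

B: Read it for me.

A: In the reactant, B8 carries two chlorines and sits on C7. C4 and C5 share the double bond, and C5 bears a pyridine ring. In the product, B8 sits on C5 beside that ring, and C7 is the methylene end of a vinyl group. B8-C5 forms and B8-C7 breaks, while C4-C5 drops to a single bond and C7-C4 rises to a double bond. As drawn, from left to right, this step is a 1,3-borotropic shift of an allylboron compound.

B: What did the forecaster make of that drawing?

A: The forecaster pictured the empty p orbital on B8 reaching over to C5 as the old bond would lengthen. It expected boron to bridge C5 and C7 at the saddle point.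

B: And the height of the climb?

A: The forecaster reasoned that the chlorines would donate lone-pair density into that orbital, which would make boron a weaker acceptor and raise the barrier. The forecaster argued that the pyridine ring would stabilise anionic character at the carbon receiving boron, and that this would lower the barrier. The forecaster concluded that balancing the two would give its figure.

B: Where should the saddle point lie?

A: The forecaster reasoned that the reactant would enjoy conjugation between its double bond and the ring, and that the product would have only an isolated vinyl group. It concluded that the step would run mildly uphill, so it expected a late transition state. It also expected both bonds to boron to be stretched, with B8-C5 slightly shorter than B8-C7.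

B: Now the calculation. Start with the geometry.

A: The saddle point has a single imaginary frequency of 336i cm-1. The optimised structure there has B8-C5 at 1.77 Å at the transition state. The forecast of 2.05 Å for B8-C5 is 0.28 Å longer than the calculated value. The end of the path has B8-C5 at 1.58 Å at the product end of the path.

B: And the bond that breaks?

A: The calculation has B8-C7 at 1.57 Å at the reactant end of the path, and the saddle point has B8-C7 at 1.88 Å at the transition state. The forecast of 2.12 Å for B8-C7 is 0.24 Å longer than the calculated value.

B: What do the electrons say at that point?

A: Charges are IAO charges and bond orders are Wiberg bond orders in the IAO basis, at B3LYP-D3(BJ)/def2-SVP. The two bonds to boron show a bond order of 0.61 for B8-C5 at the transition state and a bond order of 0.53 for B8-C7. The carbon chain shows a bond order of 1.34 for C7-C4 and a bond order of 1.18 for C4-C5.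

B: How far along is that?

A: B8-C5 has covered 64% of the way to its product bond order, and B8-C7 has covered 48% of the way to its product bond order. The two forming and breaking bonds have made 56% of their change in bond order on average. The blind forecast that the transition state would be late does not hold: this is a central transition state. Along the path the bonds change in one stage.

B: Then the climb itself.

A: What follows is electronic energy at ωB97M-V/def2-TZVP on geometries from B3LYP-D3(BJ)/def2-SVP in the gas phase, with each barrier counted from the minimum at the reactant end of the path, wherever nothing else is named. With the saddle point and the minima on both sides kept as optimised at B3LYP-D3(BJ)/def2-SVP, the barrier in electronic energy above the minimum at the reactant end of the path in the gas phase comes to 24.5 kcal/mol at B3LYP-D3(BJ)/def2-SVP, 26.0 kcal/mol at B3LYP-D3(BJ)/def2-TZVP, 19.3 kcal/mol at M06-2X/6-311+G(d,p), 22.4 kcal/mol at ωB97X-D/6-311+G(d,p) and 21.0 kcal/mol at ωB97M-V/def2-TZVP. The blind forecast of 22.0 kcal/mol for the barrier in electronic energy above the minimum at the reactant end of the path at ωB97M-V/def2-TZVP//B3LYP-D3(BJ)/def2-SVP in the gas phase lies 1.0 kcal/mol over the calculated value and counts as a hit.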